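The question is how high the barrier of `C[Si](C)(C)/[C:6](=[CH:1]/[CH:5]=[CH:4]/C)[CH3:2]>>C[Si](C)(C)[C:6](/[CH:1]=[CH:5]\[CH2:4]C)=[CH2:2]` is, and from where that height is counted.

The structures come first. C6 carries the trimethylsilyl group and the methyl carbon C2, and C2 holds the hydrogen H2. C6 is double-bonded to C1, C1 is joined to C5, and C5 is double-bonded to C4, which carries a methyl group. H2-C4 forms and H2-C2 breaks. C2-C6 and C1-C5 each rise to a double bond, while C6-C1 and C5-C4 each drop to a single bond. The step drawn here, read from left to right, is a [1,5]-sigmatropic hydrogen shift.

From the structures alone, the forecaster reasoned that the hydrogen must be partly bonded to two carbons while the pi system is partly disrupted. The molecule would also have to pay for rotating its extended diene into the arrangement that brings C2 and C4 close. The forecaster judged that the silyl group would do too little electronically to lower the barrier much. The forecaster inferred a figure for the barrier from these costs. For the energy of the step, the forecaster reasoned that the product trades a trisubstituted alkene for a terminal methylene and gains a cis double bond. It reasoned that both changes cost energy. The silyl group staying on an alkene carbon was thought to offset part of that cost. The forecaster expected the step to be uphill.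

Now to the numbers. Unless something else is named, barriers are counted from the reactant at its lowest located minimum and given in electronic energy, in the gas phase, at ωB97M-V/def2-TZVP//B3LYP-D3(BJ)/def2-SVP. On that count, the calculation gives a 40.5 kcal/mol barrier in electronic energy above the reactant at its lowest located minimum at ωB97M-V/def2-TZVP//B3LYP-D3(BJ)/def2-SVP in the gas phase. The blind forecast of 36.0 kcal/mol for the barrier in electronic energy above the reactant at its lowest located minimum at ωB97M-V/def2-TZVP//B3LYP-D3(BJ)/def2-SVP in the gas phase lies 4.5 kcal/mol under the calculated value.

The minimum at the reactant end of the path offers a starting point of its own, and from it the climb comes out as a 37.8 kcal/mol barrier in electronic energy above the minimum at the reactant end of the path at ωB97M-V/def2-TZVP//B3LYP-D3(BJ)/def2-SVP in the gas phase.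

The next question is what other levels give on the same geometries. With the saddle point and the minima on both sides kept as optimised at B3LYP-D3(BJ)/def2-SVP, the barrier in electronic energy above the reactant at its lowest located minimum in the gas phase comes to 37.4 kcal/mol at B3LYP-D3(BJ)/def2-SVP, 38.8 kcal/mol at ωB97X-D/def2-SVP, 40.3 kcal/mol at ωB97X-D/def2-TZVP and 40.5 kcal/mol at ωB97M-V/def2-TZVP. Set against B3LYP-D3(BJ)/def2-SVP, ωB97X-D/def2-SVP//B3LYP-D3(BJ)/def2-SVP raises the barrier, counted from the reactant at its lowest located minimum, by 1.4 kcal/mol; both barriers are in electronic energy in the gas phase. Set against B3LYP-D3(BJ)/def2-SVP, ωB97X-D/def2-TZVP//B3LYP-D3(BJ)/def2-SVP raises the barrier, counted from the reactant at its lowest located minimum, by 2.9 kcal/mol; both barriers are in electronic energy in the gas phase.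

Continuum solvent models come last. Going from the gas phase to a conductor-like polarizable continuum model of acetonitrile at B3LYP-D3(BJ)/def2-SVP, in electronic energy, moves the barrier, counted from the reactant at its lowest located minimum, by 0.1 kcal/mol: the two values count as about the same. Going from the gas phase to the SMD (solvation model based on density) continuum model of acetonitrile at B3LYP-D3(BJ)/def2-SVP, in electronic energy, moves the barrier, counted from the reactant at its lowest located minimum, by 0.2 kcal/mol: the two values count as about the same. Going from the gas phase to a conductor-like polarizable continuum model of toluene at B3LYP-D3(BJ)/def2-SVP, in electronic energy, moves the barrier, counted from the reactant at its lowest located minimum, by 0.1 kcal/mol: the two values count as about the same. Going from the gas phase to the SMD (solvation model based on density) continuum model of toluene at B3LYP-D3(BJ)/def2-SVP, in electronic energy, moves the barrier, counted from the reactant at its lowest located minimum, by 0.2 kcal/mol: the two values count as about the same.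

The step leads to the product. The step has a reaction energy of 4.6 kcal/mol in electronic energy between the reactant and the product, each at its lowest located minimum at ωB97M-V/def2-TZVP//B3LYP-D3(BJ)/def2-SVP in the gas phase. The blind forecast of 4.0 kcal/mol for the reaction energy in electronic energy between the reactant and the product, each at its lowest located minimum at ωB97M-V/def2-TZVP//B3LYP-D3(BJ)/def2-SVP in the gas phase lies 0.6 kcal/mol under the calculated value and counts as a hit. The path shows a reaction energy of 1.9 kcal/mol in electronic energy between the minima at the two ends of the path at ωB97M-V/def2-TZVP//B3LYP-D3(BJ)/def2-SVP in the gas phase. The path also shows a reaction energy of 3.1 kcal/mol in electronic energy between the minima at the two ends of the path at B3LYP-D3(BJ)/def2-SVP in the gas phase.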